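`C#[C:8][C:1](N)=O.C/[CH:2]=[CH:6]/C`

Amide and alkyne meet at C1 and C8 on the left of `C#[C:8][C:1](N)=O.C/[CH:2]=[CH:6]/C>>C#[C:8][CH:2](C)[CH:6](C)[C:1](N)=O`. C1 is the carbonyl carbon of propiolamide, `C#[C:8][C:1](N)=O`: it bears the oxygen and an amino group, and its third substituent is C8. C8 is the inner carbon of a terminal alkyne, joined by a triple bond to a carbon that carries one hydrogen. The other reactant, `C/[CH:2]=[CH:6]/C`, is a symmetric alkene drawn trans: C2 and C6 share the double bond, and each of them bears one methyl group and one hydrogen. Neither molecule has a formal charge or a ring. A class means here the same pattern of bonds that form, break or change their order, between the same elements; its members are steps of two public data sets, computed anew. The step inserts the alkene into the bond between C1 and C8. Two bonds form and one breaks. The single bond C1-C8 breaks. C2-C8 forms, linking one alkene carbon to the alkyne carbon, and C6-C1 forms, linking the other alkene carbon to the carbonyl carbon. C2-C6 drops to a single bond. The reacting atoms C1, C8, C2 and C6 form a ring of four atoms at the transition state. No bond to hydrogen changes, and the triple bond, the carbonyl group and the amino group stand as drawn on both sides. The product, `C#[C:8][CH:2](C)[CH:6](C)[C:1](N)=O`, is an open chain: C2 now bears the ethynyl group, a methyl group and a hydrogen, and C6 bears the amide group, a methyl group and a hydrogen. C2 and C6 each carry four different substituents, and the product is drawn with no stereo marks at them. Both barriers are electronic energies in the gas phase, counted from the separated molecules, on geometries from B3LYP-D3(BJ)/def2-SVP. This step's barrier reads 82.2 kcal/mol at B3LYP/def2-SVP and 74.8 kcal/mol at B3LYP-D3(BJ)/def2-SVP, a move by -7.4 kcal/mol. Eight of ten of the 189 steps of its class computed alike show a move between -8.6 kcal/mol and -5.6 kcal/mol, with a median of -7.1 kcal/mol: this step lies inside that span. In eight of ten or more of these steps the class's median, added to the barrier at B3LYP/def2-SVP, gave the barrier at B3LYP-D3(BJ)/def2-SVP to within 1.5 kcal/mol: on a next step of the class computed alike allow for that much. This step's own sum, 75.1 kcal/mol, misses its barrier at B3LYP-D3(BJ)/def2-SVP by 0.3 kcal/mol: within the allowance; without the median added the miss is 7.4 kcal/mol; this step is one of the 189 steps counted.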